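`COC(=O)[c:8]1nc[cH:4][n:1][n:7]1.CC[C:2]#[CH:3]`

Two bonds have to be made, C8-C2 and C4-C3, and two have to be broken, C8-N7 and N1-C4, in `COC(=O)[c:8]1nc[cH:4][n:1][n:7]1.CC[C:2]#[CH:3]>>CC[c:2]1[c:8](C(=O)OC)nc[cH:4][cH:3]1.[N:1]#[N:7]`. The alkyne carbons C2 and C3 take the place of N1 and N7, which leave the ring as a pair. The product ring carries the ethyl group on C2 and the ester group on C8. As drawn, from left to right, this step is a Diels-Alder reaction of a triazine or pyridazine with an alkyne in which dinitrogen leaves in the same kinetic step. From the saddle point the path followed at this level leads down to the aromatic ring and dinitrogen and passes the bicyclic adduct's geometry without stopping at a minimum.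

A list of bonds has no height, and one saddle point can carry several correct numbers. So what has to be known? How high does the saddle point stand, in which kind of energy, and counted from where? Each number is worth something only with its convention attached: read every energy as electronic energy at ωB97M-V/def2-TZVP on geometries from B3LYP-D3(BJ)/def2-SVP in the gas phase unless the sentence names something else, and every barrier as measured from the separated molecules.

The bare starting figure is a barrier in electronic energy above the separated molecules at ωB97M-V/def2-TZVP//B3LYP-D3(BJ)/def2-SVP in the gas phase that comes to 21.3 kcal/mol. What happens once the vibrations enter the count? With zero-point energy included, the step has a barrier in electronic energy with zero-point energy above the separated molecules at ωB97M-V/def2-TZVP//B3LYP-D3(BJ)/def2-SVP in the gas phase that comes to 22.2 kcal/mol. The next kind of energy to test is enthalpy, which gives a barrier in enthalpy above the separated molecules at ωB97M-V/def2-TZVP//B3LYP-D3(BJ)/def2-SVP in the gas phase that comes to 21.6 kcal/mol.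

What enters the rate constant of a step is the difference between the saddle point and the starting state once temperature is counted in. For this step the harmonic treatment gives a barrier in free energy (harmonic, 1 atm) above the separated molecules at ωB97M-V/def2-TZVP//B3LYP-D3(BJ)/def2-SVP in the gas phase that comes to 35.9 kcal/mol. Does the handling of the low modes matter? The treatment after Grimme gives a barrier in free energy (low modes after Grimme, 1 atm) above the separated molecules at ωB97M-V/def2-TZVP//B3LYP-D3(BJ)/def2-SVP in the gas phase that comes to 36.0 kcal/mol. The standard state is still open. The harmonic treatment now gives a barrier in free energy (harmonic, 1 M) above the separated molecules at ωB97M-V/def2-TZVP//B3LYP-D3(BJ)/def2-SVP in the gas phase that comes to 34.0 kcal/mol, and the last entry in this series is a barrier in free energy (low modes after Grimme, 1 M) above the separated molecules at ωB97M-V/def2-TZVP//B3LYP-D3(BJ)/def2-SVP in the gas phase that comes to 34.1 kcal/mol.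

A sceptic still has to ask about the zero. The two partners can also be taken as a complex, and the calculation then finds a barrier in electronic energy above the complex of the two partners at ωB97M-V/def2-TZVP//B3LYP-D3(BJ)/def2-SVP in the gas phase that comes to 26.1 kcal/mol. The same zero in free energy yields a barrier in free energy (low modes after Grimme, 1 M) above the complex of the two partners at ωB97M-V/def2-TZVP//B3LYP-D3(BJ)/def2-SVP in the gas phase that comes to 28.7 kcal/mol. How far apart do the two zeros lie at the level of the geometries? Counted from the complex of the two partners the barrier in electronic energy at B3LYP-D3(BJ)/def2-SVP in the gas phase is 6.6 kcal/mol higher than counted from the separated molecules. One caution: in a basis of this size each partner borrows the other's basis functions once the two are close, which lowers the complex and the transition state by a few kcal/mol against the separated molecules (basis-set superposition).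

One question remains: where does the step lead? The path has a reaction energy of -95.6 kcal/mol in electronic energy between the minima at the two ends of the path at B3LYP-D3(BJ)/def2-SVP in the gas phase. The step has a reaction energy of -98.1 kcal/mol in electronic energy between the minima at the two ends of the path at ωB97M-V/def2-TZVP//B3LYP-D3(BJ)/def2-SVP in the gas phase.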